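On seeing `[H]/N=C(\C)C(N)/C=C\N`, the forecaster thought of a fragmentation through a cyclic arrangement of six atoms. The labelled form `[H]/N=[C:1](\C)[CH:7](/[CH:10]=[CH:5]\[NH2:8])[NH2:2]` shows what it had to work with. The enamine nitrogen N8 carries H8. N8 is bonded to C5, C5 is joined to C10 by a double bond, and C10 is bonded to C7. C7 bears the amino nitrogen N2 and is also bonded to the imine carbon C1, which carries a methyl group. The step splits this chain into two molecules, `[H]/[N:8]=[CH:5]/[CH:10]=[CH:7]\[NH2:2]` and `[H]/N=[CH:1]\C`. H8 is handed over: N8-H8 breaks and C1-H8 forms. The bond C1-C7 breaks, and that cut separates the fragments. In the drawn structures C5-N8 rises to a double bond, C5-C10 drops to a single bond, and C10-C7 rises to a double bond. N2 stands outside the ring of reacting atoms.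

The forecaster pictured the electrons moving round the ring in one motion, and it expected no intermediate. It reasoned that the lone pair on N8 should make this nitrogen a ready giver of its hydrogen. The amino group on C7 was thought to steady positive character that would build up at C7 while the link to C1 stretches. The forecaster judged the chain fragment to be a conjugated system that would be well stabilised, and it judged the small imine to be an ordinary stable molecule. The energy balance of the step was therefore expected to lie close to zero. With heteroatoms helping on both sides, the barrier should come out below those of all-carbon relatives of this fragmentation. For the geometry, the forecaster assumed that a hydrogen crossing such a ring would have both of its bonds stretched to a moderate degree. It argued that the hydrogen leaves a strong bond to nitrogen and moves to carbon, so the new bond to C1 should still be long at the saddle point. The bond to N8 was expected to be stretched but still the tighter of the two. From the even energy balance the forecaster concluded that the saddle point should lie midway along the path.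

The optimised saddle point is the place to begin with the geometry, and it carries a single imaginary frequency of 958i cm-1. The hydrogen in flight is approached from the carbon side, where the structure has C1-H8 measuring 1.54 Å at the transition state, against C1-H8 measuring 1.10 Å at the product end of the path. On this distance, the blind forecast of 1.45 Å for C1-H8 at the transition state was 0.09 Å too short, which counts as a hit. On the nitrogen side the starting value is N8-H8 measuring 1.03 Å at the reactant end of the path, and the saddle point shows N8-H8 measuring 1.18 Å at the transition state. The forecast of 1.28 Å for N8-H8 was 0.10 Å too long, which counts as a hit. The third bond of the set is the one between the two fragments, with C1-C7 measuring 1.53 Å at the reactant end of the path and C1-C7 measuring 2.39 Å at the transition state.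

How far each bond has come is a matter of bond orders, and a convention is needed: by bond order is meant the Wiberg bond order in the IAO basis, by charge the IAO charge, at B3LYP-D3(BJ)/def2-SVP. For the carbon-carbon bond, C1-C7 stands at 73% of its change in bond order at the transition state. For the two bonds to hydrogen, C1-H8 stands at 34% of its change in bond order, and N8-H8 stands at 30% of its change in bond order. Within the cut and the departure of the hydrogen, along the path C1-C7 changes before N8-H8. The motion at the top of the path belongs to the hydrogen: C1-H8 makes up 57% of the stretching of the three forming and breaking bonds in the imaginary mode, and N8-H8 makes up 41% of the stretching of the three forming and breaking bonds in the imaginary mode. Over the whole set, on average the three forming and breaking bonds stand at 46% of their change in bond order at the transition state. As to where the saddle point lies, the blind forecast that the transition state would be central holds: the saddle point is central.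

For the bond outside the ring, the computed structure has an N2-C7 bond order of 1.29 at the transition state.

What remains is the height of the path. For the energies, the level is ωB97M-V/def2-TZVP//B3LYP-D3(BJ)/def2-SVP in the gas phase and the energies are given in electronic energy, unless something else is named; a barrier is counted from the minimum at the reactant end of the path. The two ends of the path are separated by a 7.7 kcal/mol reaction energy in electronic energy between the minima at the two ends of the path at ωB97M-V/def2-TZVP//B3LYP-D3(BJ)/def2-SVP in the gas phase. At this level and between these minima, the step lies uphill of the nearly even energy balance that the forecaster expected. The climb to the saddle point comes out as a 58.5 kcal/mol barrier in electronic energy above the minimum at the reactant end of the path at ωB97M-V/def2-TZVP//B3LYP-D3(BJ)/def2-SVP in the gas phase. The blind forecast of 33.0 kcal/mol for the barrier in electronic energy above the minimum at the reactant end of the path at ωB97M-V/def2-TZVP//B3LYP-D3(BJ)/def2-SVP in the gas phase was 25.5 kcal/mol too low.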